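Which bonds does the step `COC(OC)[C:2](=[O:4])[C:1]1=[C:7]([CH3:3])CCC1>>COC(OC)/[C:2]([OH:4])=[C:1]1\CCC[C:7]1=[CH2:3]` make and break, and what barrier does it carry? H3-O4 has to be made and H3-C3 has to be broken. As drawn, from left to right, this step is a [1,5] sigmatropic shift of hydrogen from a methyl group, cis to the carbonyl group, to the oxygen of an enone or enal, giving a dienol. The reactant is a five-membered carbocycle whose ring double bond joins C1 and C7, and three methylene groups complete the ring. C7 bears the methyl carbon C3, and H3 is one of the three hydrogens on C3. C1 bears the carbonyl carbon C2. C2 carries the carbonyl oxygen O4 and a dimethoxymethyl group, a carbon with two methoxy groups and one hydrogen. The atoms whose bonds change lie along one chain: C3, C7, C1, C2, O4. In the product, O4 bears the former H3 as a hydroxyl group, and C2-O4 drops to a single bond. C1-C2 rises to a double bond outside the ring, and C7-C1 drops to a single bond. C3-C7 rises to a double bond, and C3 is now a methylene end with two hydrogens. Measured from the reactant at its lowest located minimum, the two barriers share one level, B3LYP-D3(BJ)/def2-SVP in the gas phase, which also gave geometries and harmonic frequencies; in this class one molecule passes through the saddle point. The energy that vibrations keep at absolute zero, the zero-point energy, differs between starting point and saddle point: that difference is added to the electronic barrier. This step shows 30.2 kcal/mol as electronic barrier and 27.6 kcal/mol with zero-point energy, hence a correction of -2.6 kcal/mol. A median correction of -2.6 kcal/mol comes from 225 counted steps of the class; the range -2.8 kcal/mol to -2.5 kcal/mol covers four of five; the step told here lies inside that range. To estimate a further step of this class, take 2.6 kcal/mol off its electronic barrier and expect to be within 0.2 kcal/mol, as for at least four in five counted steps. Here: 30.2 kcal/mol less 2.6 kcal/mol leaves 27.6 kcal/mol, against 27.6 kcal/mol computed: 0.0 kcal/mol apart, inside the margin.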